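In `C[c:6]1[n:5][n:9](-c2ccncc2)[c:3](=O)[o:1]1>>C[C:6]#[N+:5][N-:9]c1ccncc1.O=[C:3]=[O:1]`, two bonds have to be broken, C6-O1 and N9-C3, and what has to be made is added bond order between atoms already joined, along C6-N5 and C3-O1. As drawn, from left to right, this step is a loss of carbon dioxide from a 1,3,4-oxadiazol-2(3H)-one to a nitrile imine.

The reactant `C[c:6]1[n:5][n:9](-c2ccncc2)[c:3](=O)[o:1]1` carries no formal charge as drawn. Its five-membered ring consists of C6, N5, N9, C3 and O1: O1 is bonded to C6 and C3, N5 is bonded to C6 and N9, and N9 closes the ring through its bond to C3. Beyond its ring bonds, C6 bears a methyl group and C3 bears an exocyclic carbonyl oxygen, which has no label. N9 bears a pyridine ring, attached through the ring carbon opposite the pyridine nitrogen. N5 has its two ring neighbours and no substituent. The bonds C6-O1 and N9-C3 share no atom, and breaking them divides the ring into two fragments. One fragment holds C3, O1 and the carbonyl oxygen; the other holds C6, N5 and N9 with the methyl group and the pyridine ring.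

The first fragment is `O=[C:3]=[O:1]`, in which C3-O1 is drawn as a double bond and C3 has lost its bond to nitrogen. The second is `C[C:6]#[N+:5][N-:9]c1ccncc1`, in which C6-N5 is drawn as a triple bond, N5 carries a formal positive charge and N9 carries a formal negative charge.

Geometries from B3LYP-D3(BJ)/def2-SVP; on them electronic energies in the gas phase, barriers from the reactant at its lowest located minimum. From B3LYP-D3(BJ)/def2-SVP to B3LYP-D3(BJ)/def2-TZVP this step's barrier goes from 53.3 kcal/mol to 50.8 kcal/mol: by -2.5 kcal/mol. Eight of ten of the 54 steps of its class computed alike show a move between -3.3 kcal/mol and -2.5 kcal/mol, with a median of -2.6 kcal/mol: this step lies at the upper edge of that span. What to allow for on a next step of this class computed alike: 0.7 kcal/mol around the barrier at B3LYP-D3(BJ)/def2-SVP with the class's median added, as in eight of ten or more of these steps. For this step the sum is 50.7 kcal/mol and the barrier at B3LYP-D3(BJ)/def2-TZVP 50.8 kcal/mol: 0.1 kcal/mol apart, within the allowance; taken as it is, the barrier at B3LYP-D3(BJ)/def2-SVP misses that at B3LYP-D3(BJ)/def2-TZVP by 2.5 kcal/mol; this step is one of the 54 steps counted.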